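Start with what you can see on the page. In `CN(C)C(=O)[CH:1]=[N+:8]=[N-:5]`, C1 carries a hydrogen and the dimethylamide group, and it is joined by a double bond to N8. N8 bears the formal plus charge and is double-bonded to N5, which bears the formal minus charge and stands at the end of the chain with nothing else on it. In `COC(OC)[C:7]#[CH:4]`, C7 and C4 share a triple bond. C7 carries the dimethoxymethyl group, and C4 carries a hydrogen. So what sits on the reacting atoms? You have a substituent on C1, a substituent on C7, a hydrogen on C4 and nothing on N5.

The chain has two ends and the alkyne has two ends, so you can join them in two ways. One way is this: `CN(C)C(=O)[CH:1]=[N+:8]=[N-:5].COC(OC)[C:7]#[CH:4]>>COC(OC)[C:7]1=[CH:4][N:5]=[N:8][C@@H:1]1C(=O)N(C)C`. C1 bonds to C7 and N5 bonds to C4, so the carbon with the dimethylamide group meets the carbon with the dimethoxymethyl group. This is the substituted carbon at carbon path. The other way is this: `CN(C)C(=O)[CH:1]=[N+:8]=[N-:5].COC(OC)[C:7]#[CH:4]>>COC(OC)[C:7]1=[CH:4][C@H:1](C(=O)N(C)C)[N:8]=[N:5]1`. C1 bonds to C4 and N5 bonds to C7, so the substituted alkyne carbon lands on nitrogen. This is the substituted carbon at nitrogen path. Each way makes two new bonds and closes a ring of five atoms. In both products C1-N8 drops to a single bond, and the triple bond C4-C7 ends up as a double bond.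

What should you expect from the structures alone? The forecaster reasoned that C1 would be the more nucleophilic end of the chain. It thought that N5 would be the small end. The forecaster argued that the dimethoxymethyl group would leave C4 slightly electron-poor and that C1 should therefore pair with C4. The forecaster judged that C1 and C7 would each be a demanding partner for the other. It reasoned that the electronic and the spatial arguments would point the same way. The forecaster expected that the substituted carbon at nitrogen path would have the lower barrier, and it guessed a definite size for the gap.

For the energies, unless something else is named, barriers are counted from the separated molecules and given in electronic energy, in the gas phase, at ωB97M-V/def2-TZVP//B3LYP-D3(BJ)/def2-SVP. The blind forecast that the substituted carbon at nitrogen path would have the lower barrier does not hold: the barrier in electronic energy above the separated molecules at ωB97M-V/def2-TZVP//B3LYP-D3(BJ)/def2-SVP in the gas phase on the substituted carbon at carbon path, 15.7 kcal/mol, is lower than that on the substituted carbon at nitrogen path, 18.4 kcal/mol. Then the size of the gap: the blind forecast of 2.5 kcal/mol for the gap by which the substituted carbon at nitrogen path would lie below the other, both barriers taken in electronic energy above the separated molecules at ωB97M-V/def2-TZVP//B3LYP-D3(BJ)/def2-SVP in the gas phase, came out 5.2 kcal/mol too large.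

What is the gap itself, then? The barrier in electronic energy above the separated molecules at ωB97M-V/def2-TZVP//B3LYP-D3(BJ)/def2-SVP in the gas phase of the substituted carbon at carbon path lies 2.7 kcal/mol below that of the substituted carbon at nitrogen path. The substituted carbon at carbon path is favoured over the substituted carbon at nitrogen path, of the paths computed.

Now go to the two transition states and keep your eye on the forming bonds. At each of them the reacting atoms form a ring of five atoms. Each is s-trans, with the oxygen of the carbonyl group on C1 on the side of its bond to C1 away from the double bond C1-N8. You need a yardstick for the bonds as well: by bond order is meant the Wiberg bond order in the IAO basis, at B3LYP-D3(BJ)/def2-SVP.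

Take the pair in turn. One saddle point has C1-C7 at 2.21 Å and N5-C4 at 2.29 Å at the transition state of the substituted carbon at carbon path. C1-C7 has made 31% of its change in bond order, and N5-C4 has made 25% of its change in bond order.

The other saddle point has C1-C4 at 2.19 Å and N5-C7 at 2.28 Å at the transition state of the substituted carbon at nitrogen path. C1-C4 has made 31% of its change in bond order, and N5-C7 has made 24% of its change in bond order.

And where do these structures stand along their paths? The transition state is early in both paths.

What about the two products? The reaction energy in electronic energy between the separate, relaxed molecules of the two sides at ωB97M-V/def2-TZVP//B3LYP-D3(BJ)/def2-SVP in the gas phase on the substituted carbon at nitrogen path, -51.7 kcal/mol, is higher than that on the substituted carbon at carbon path, -53.7 kcal/mol.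

One last pair of barriers for you to set beside the first: the barrier in electronic energy above the separated molecules at B3LYP-D3(BJ)/def2-SVP in the gas phase on the substituted carbon at nitrogen path, 12.7 kcal/mol, is higher than that on the substituted carbon at carbon path, 9.7 kcal/mol.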